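`[OH:6][NH:8][CH3:9]`

I start with the bonds. O6-H6 breaks. C9-H9 breaks. H6-H9 forms, and that new bond is the whole of the second product, `[H][H]`. I begin from `[OH:6][NH:8][CH3:9]`. O6 carries H6. C9 is the methyl carbon and carries H9. N8 stands between O6 and C9.

I write the step out in full: `[OH:6][NH:8][CH3:9]>>[O-:6][NH+:8]=[CH2:9].[H][H]`. What stays behind is `[O-:6][NH+:8]=[CH2:9]`. In the drawing C9-N8 rises to a double bond. O6 now bears a negative formal charge and N8 a positive one.

Now the saddle point. I walk round the reacting atoms: H6, O6, N8, C9, H9, and back to H6. At the transition state they form a ring of five atoms. The two hydrogens have to meet while each still hangs on its own heavy atom.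

The saddle point and the minima on both sides of it were optimised at B3LYP-D3(BJ)/def2-SVP. Every other level is a single point on those same geometries.

I have three questions. How high is the climb? How much does the number move when I change the level? Which way does it move?

I fix my convention before any energy appears: unless something else is named, an energy here is an electronic energy at B3LYP-D3(BJ)/def2-SVP in the gas phase, and a barrier is counted from the minimum at the reactant end of the path.

I take the shifts before the barriers. I go to the M06-2X level: in electronic energy in the gas phase, the change from B3LYP-D3(BJ)/def2-SVP to M06-2X/def2-TZVP//B3LYP-D3(BJ)/def2-SVP raises the barrier, counted from the minimum at the reactant end of the path, by 9.6 kcal/mol. I note that and go on. Next the ωB97M-V level: in electronic energy in the gas phase, the change from B3LYP-D3(BJ)/def2-SVP to ωB97M-V/def2-TZVP//B3LYP-D3(BJ)/def2-SVP raises the barrier, counted from the minimum at the reactant end of the path, by 7.3 kcal/mol.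

Now the barriers themselves, in the same order of levels. On the geometries optimised at B3LYP-D3(BJ)/def2-SVP, the saddle point's and those of the minima on both sides, the barrier in electronic energy above the minimum at the reactant end of the path in the gas phase comes to 51.5 kcal/mol at B3LYP-D3(BJ)/def2-SVP, 61.1 kcal/mol at M06-2X/def2-TZVP and 58.8 kcal/mol at ωB97M-V/def2-TZVP.

The reaction energies get their own turn. Where does the product end of the path lie against the reactant end? At the geometry's own level I find a reaction energy in electronic energy between the minima at the two ends of the path at B3LYP-D3(BJ)/def2-SVP in the gas phase that comes to 26.5 kcal/mol. The next level in my order yields a reaction energy in electronic energy between the minima at the two ends of the path at M06-2X/def2-TZVP//B3LYP-D3(BJ)/def2-SVP in the gas phase that comes to 32.5 kcal/mol. The remaining single points bring a reaction energy in electronic energy between the minima at the two ends of the path at ωB97M-V/def2-TZVP//B3LYP-D3(BJ)/def2-SVP in the gas phase that comes to 32.5 kcal/mol.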